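Student: How high is the barrier of this step, and how far does that number differ from one level of theory to another?

Tutor: Start with the drawing, before any energy: `C[N:3]=[N+:2]=[N-:6].CN(Cc1ccccc1)[C:9]#[N:7]>>CN(Cc1ccccc1)[c:9]1[n:3](C)[n:2][n:6][n:7]1`. In the azide, N3 carries a methyl group, N2 stands next to it, and N6 is the terminal nitrogen with nothing further attached. In the other molecule, C9 is the carbon of the cyano group. It is bonded to a nitrogen that bears a methyl group and a benzyl group, while N7 is the bare end of the cyano group. Two bonds form, N3-C9 and N6-N7. The product has a five-membered ring, with a methyl group on one ring nitrogen and the substituted amino group on the ring carbon.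

The step drawn here, read from left to right, is a 1,3-dipolar cycloaddition of an organic azide to a cyano group.

At the saddle point, the reacting atoms form a ring of five atoms. That saddle point and the minima on both sides were optimised at B3LYP-D3(BJ)/def2-SVP, and every other level here is a single point on those same structures. Two questions are open. How high is the barrier, and what is the reaction energy? Then, what does each further level give for both?

What follows is electronic energy at B3LYP-D3(BJ)/def2-SVP in the gas phase, with each barrier counted from the separated molecules, wherever nothing else is named. On that footing the step has a 20.9 kcal/mol barrier at B3LYP-D3(BJ)/def2-SVP in the gas phase, in electronic energy, above the separated molecules. The two sides are separated by a reaction energy of -35.4 kcal/mol at B3LYP-D3(BJ)/def2-SVP in the gas phase, in electronic energy, between the separate, relaxed molecules of the two sides.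

What do the same structures give with the dispersion term taken away? The calculation arrives at a 29.9 kcal/mol barrier at B3LYP/def2-SVP//B3LYP-D3(BJ)/def2-SVP in the gas phase, in electronic energy, above the separated molecules. For the two sides it has a reaction energy of -29.1 kcal/mol at B3LYP/def2-SVP//B3LYP-D3(BJ)/def2-SVP in the gas phase, in electronic energy, between the separate, relaxed molecules of the two sides. At B3LYP-D3(BJ)/def2-SVP, in electronic energy, the D3(BJ) dispersion term lowers the barrier, counted from the separated molecules, by 9.0 kcal/mol.

Now put the dispersion term back and take the next basis set. The step then has a 25.9 kcal/mol barrier at B3LYP-D3(BJ)/def2-TZVP//B3LYP-D3(BJ)/def2-SVP in the gas phase, in electronic energy, above the separated molecules. The two sides stand at a reaction energy of -27.2 kcal/mol at B3LYP-D3(BJ)/def2-TZVP//B3LYP-D3(BJ)/def2-SVP in the gas phase, in electronic energy, between the separate, relaxed molecules of the two sides. Set against B3LYP-D3(BJ)/def2-SVP, B3LYP-D3(BJ)/def2-TZVP//B3LYP-D3(BJ)/def2-SVP raises the barrier, counted from the separated molecules, by 5.0 kcal/mol; both barriers are in electronic energy in the gas phase.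

What about another functional on the original basis set? Here the step has a 20.6 kcal/mol barrier at PBE0-D3(BJ)/def2-SVP//B3LYP-D3(BJ)/def2-SVP in the gas phase, in electronic energy, above the separated molecules. The two sides come out at a reaction energy of -44.7 kcal/mol at PBE0-D3(BJ)/def2-SVP//B3LYP-D3(BJ)/def2-SVP in the gas phase, in electronic energy, between the separate, relaxed molecules of the two sides. Set against B3LYP-D3(BJ)/def2-SVP, PBE0-D3(BJ)/def2-SVP//B3LYP-D3(BJ)/def2-SVP moves the barrier, counted from the separated molecules, by 0.3 kcal/mol: the two values count as about the same; both barriers are in electronic energy in the gas phase.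

Two range-separated levels remain, and we can take them one at a time. The first has a 28.9 kcal/mol barrier at ωB97X-D/def2-TZVP//B3LYP-D3(BJ)/def2-SVP in the gas phase, in electronic energy, above the separated molecules. Its figure for the two sides is a reaction energy of -34.7 kcal/mol at ωB97X-D/def2-TZVP//B3LYP-D3(BJ)/def2-SVP in the gas phase, in electronic energy, between the separate, relaxed molecules of the two sides. Set against B3LYP-D3(BJ)/def2-SVP, ωB97X-D/def2-TZVP//B3LYP-D3(BJ)/def2-SVP raises the barrier, counted from the separated molecules, by 8.0 kcal/mol; both barriers are in electronic energy in the gas phase.

The remaining level has a 26.2 kcal/mol barrier at ωB97M-V/def2-TZVP//B3LYP-D3(BJ)/def2-SVP in the gas phase, in electronic energy, above the separated molecules. Its figure for the two sides is a reaction energy of -36.5 kcal/mol at ωB97M-V/def2-TZVP//B3LYP-D3(BJ)/def2-SVP in the gas phase, in electronic energy, between the separate, relaxed molecules of the two sides. Set against B3LYP-D3(BJ)/def2-SVP, ωB97M-V/def2-TZVP//B3LYP-D3(BJ)/def2-SVP raises the barrier, counted from the separated molecules, by 5.3 kcal/mol; both barriers are in electronic energy in the gas phase.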